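`C[C:9]1=[C:7](C(F)F)[C:5](=[O:8])[C:2](=[O:10])[N:3]1C`

N3-C2 and C2-C5 are the two bonds that have to break in `C[C:9]1=[C:7](C(F)F)[C:5](=[O:8])[C:2](=[O:10])[N:3]1C>>C/[C:9]([C:7](C(F)F)=[C:5]=[O:8])=[N:3]\C.[C-:2]#[O+:10]`. Nothing on the right joins two atoms that were apart on the left.

The step drawn here, read from left to right, is a loss of carbon monoxide from a pyrrole-2,3-dione to an imidoylketene.

Reading the drawing: the ring has five atoms, N3, C2, C5, C7 and C9. C2 carries O10, C5 carries O8, C7 carries the difluoromethyl group, and C9 and N3 each carry a methyl group. With both bonds gone, C2 and O10 leave as carbon monoxide, and the open chain keeps everything else. In that chain N3-C9 rises to a double bond, C7-C9 drops to a single bond and C5-C7 rises to a double bond, while in the carbon monoxide C2-O10 rises to a triple bond.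

Open questions for these notes. How high is the saddle point on this path? From which point does the count start? How far does the number move when the structures stay put and the energy method changes? And what does a continuum medium do to it?

Convention for everything below: energies are given in electronic energy at ωB97M-V/def2-TZVP//B3LYP-D3(BJ)/def2-SVP in the gas phase, unless something else is named, and a barrier is counted from the reactant at its lowest located minimum. For this step the calculation gives a 46.0 kcal/mol barrier in electronic energy above the reactant at its lowest located minimum at ωB97M-V/def2-TZVP//B3LYP-D3(BJ)/def2-SVP in the gas phase.

Now the starting point. The left side holds one molecule. Its lowest minimum is one starting point, and the minimum at the reactant end of the path is a starting point of its own. From that second one the computed value is a 46.0 kcal/mol barrier in electronic energy above the minimum at the reactant end of the path at ωB97M-V/def2-TZVP//B3LYP-D3(BJ)/def2-SVP in the gas phase.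

Next, the level of theory. Keeping the structures of the saddle point and of the minima on both sides as B3LYP-D3(BJ)/def2-SVP gave them, the barrier in electronic energy above the reactant at its lowest located minimum in the gas phase is 49.3 kcal/mol at B3LYP-D3(BJ)/def2-SVP, 46.5 kcal/mol at B3LYP-D3(BJ)/6-31G(d), 57.8 kcal/mol at PBE0-D3(BJ)/def2-SVP, 50.3 kcal/mol at ωB97X-D/def2-TZVP and 46.0 kcal/mol at ωB97M-V/def2-TZVP.

Each of these can also be set against the level of the geometries. For the smaller basis, in electronic energy in the gas phase, the change from B3LYP-D3(BJ)/def2-SVP to B3LYP-D3(BJ)/6-31G(d)//B3LYP-D3(BJ)/def2-SVP lowers the barrier, counted from the reactant at its lowest located minimum, by 2.8 kcal/mol. The next comparison uses the same reference: in electronic energy in the gas phase, the change from B3LYP-D3(BJ)/def2-SVP to PBE0-D3(BJ)/def2-SVP//B3LYP-D3(BJ)/def2-SVP raises the barrier, counted from the reactant at its lowest located minimum, by 8.5 kcal/mol. The third one runs the same way: in electronic energy in the gas phase, the change from B3LYP-D3(BJ)/def2-SVP to ωB97X-D/def2-TZVP//B3LYP-D3(BJ)/def2-SVP moves the barrier, counted from the reactant at its lowest located minimum, by 1.0 kcal/mol, which counts as about the same.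

The continuum shifts come last, two models for each of two solvents. Starting with the first pair, going from the gas phase to a conductor-like polarizable continuum model of acetonitrile at B3LYP-D3(BJ)/def2-SVP, in electronic energy, raises the barrier, counted from the reactant at its lowest located minimum, by 6.1 kcal/mol. Its partner model reads like this in the same solvent: going from the gas phase to the SMD (solvation model based on density) continuum model of acetonitrile at B3LYP-D3(BJ)/def2-SVP, in electronic energy, raises the barrier, counted from the reactant at its lowest located minimum, by 8.0 kcal/mol. Turning to the other solvent, going from the gas phase to a conductor-like polarizable continuum model of toluene at B3LYP-D3(BJ)/def2-SVP, in electronic energy, raises the barrier, counted from the reactant at its lowest located minimum, by 3.3 kcal/mol. Its second model completes the set: going from the gas phase to the SMD (solvation model based on density) continuum model of toluene at B3LYP-D3(BJ)/def2-SVP, in electronic energy, raises the barrier, counted from the reactant at its lowest located minimum, by 5.1 kcal/mol.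

Where does the step lead?

The path ends at a 32.8 kcal/mol reaction energy in electronic energy between the minima at the two ends of the path at ωB97M-V/def2-TZVP//B3LYP-D3(BJ)/def2-SVP in the gas phase.

The same ends show a 41.5 kcal/mol reaction energy in electronic energy between the minima at the two ends of the path at B3LYP-D3(BJ)/def2-SVP in the gas phase.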